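`C/[N:6]=[C:8](\C)[C:3](O)=[CH2:5]`

Both reactions do the same job. A four-atom chain, N6, C8, C3 and C5, folds up into a four-membered ring. N6 carries a methyl group and C8 carries a methyl group in both starting materials. In both, C5-N6 forms as the one new bond, C3-C5 drops to a single bond, C8-N6 drops to a single bond, and the link between C3 and C8 rises to a double bond. The reacting atoms form a ring of four atoms at the transition state.

The one change is the group on C3. In `C=C(O)/C(C)=N/C` it is a hydroxy group, and the ring closes as `C/[N:6]=[C:8](\C)[C:3](O)=[CH2:5]>>C[N:6]1[CH2:5][C:3](O)=[C:8]1C`. In `[CH2:5]=[CH:3]/[C:8](C)=[N:6]/C` the same carbon holds only a hydrogen, and the product is `C[C:8]1=[CH:3][CH2:5][N:6]1C`. C3 takes no part in the new bond itself. It sits next to C5, the methylene end that bonds to nitrogen, and it belongs to two of the bonds that change order.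

What does a hydroxy group in that spot do to the climb? Does it move the point at which the ring closes? Where does the step end?

A word on the energies to begin with: barriers are counted from the minimum at the reactant end of the path; unless something else is named they are given in electronic energy, in the gas phase, at ωB97M-V/def2-TZVP//B3LYP-D3(BJ)/def2-SVP. The calculation gives a clear reply on the climb: from the hydrogen member to the hydroxy member the barrier in electronic energy above the minimum at the reactant end of the path at ωB97M-V/def2-TZVP//B3LYP-D3(BJ)/def2-SVP in the gas phase goes up by 5.4 kcal/mol, from 45.7 kcal/mol to 51.1 kcal/mol.

Now the transition state, starting with the new bond. On terms, by bond order is meant the Wiberg bond order in the IAO basis, at B3LYP-D3(BJ)/def2-SVP. For C5-N6 the calculation finds that the two members are about the same in the C5-N6 distance and the share of its change in bond order that C5-N6 has made, all at the transition state. As for its place along the path, the transition state is central in both members.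

That leaves the end point of the step, the closed ring with or without its hydroxy group. According to the calculation, the reaction energy in electronic energy between the minima at the two ends of the path at ωB97M-V/def2-TZVP//B3LYP-D3(BJ)/def2-SVP in the gas phase for the hydroxy member, 18.1 kcal/mol, is higher than that for the hydrogen member, 13.6 kcal/mol.

Last comes the climb at the level of the geometries themselves. For the ring closure with the hydroxy group the calculation gives a 50.3 kcal/mol barrier in electronic energy above the minimum at the reactant end of the path at B3LYP-D3(BJ)/def2-SVP in the gas phase for the hydroxy member. For its partner it gives a 45.0 kcal/mol barrier in electronic energy above the minimum at the reactant end of the path at B3LYP-D3(BJ)/def2-SVP in the gas phase for the hydrogen member.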